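In `C[C:7]#[N+:1][N-:5]/[C:9](C)=[N:6]/c1ccoc1>>C[c:7]1[n:1][n:5][c:9](C)[n:6]1-c1ccoc1` the bond to be made is C7-N6; no bond has to be broken.

Read the reactant from the left. C7 carries a methyl group and is drawn triple-bonded to N1, which bears the positive formal charge. N5 bears the negative formal charge and is joined by a single bond to C9. C9 carries the other methyl group and is drawn double-bonded to N6, and N6 carries the furan ring. The atoms to watch are C7 and N6, the two ends of the chain that runs C7, N1, N5, C9, N6.

Now read the product. C7 keeps its methyl group and is bonded to N1 and N6. N1 stands between C7 and N5. C9 keeps its methyl group and is bonded to N5 and N6, and N6 still carries the furan ring. The new ring has five atoms, three of them nitrogen, and the product carries no formal charge. C7-N1, N5-C9 and C9-N6 all belong to that ring as drawn. As drawn, from left to right, this step is a ring closure of an N-imidoyl nitrile imine to a 4H-1,2,4-triazole.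

From here on the calculation speaks. What follows is electronic energy at B3LYP-D3(BJ)/def2-SVP in the gas phase wherever nothing else is named, with each barrier counted from the minimum at the reactant end of the path. By bond order is meant the Wiberg bond order in the IAO basis.

How long is C7-N6 on the climb, and what is the energy there? 1% into the stretch of the path in which the bonds change, the electronic energy at B3LYP-D3(BJ)/def2-SVP in the gas phase stands at 4.8 kcal/mol above the minimum at the reactant end of the path; C7-N6 is 2.61 Å long (bond order 0.11).

Where does the transition state lie? The transition state lies at 14% of the stretch of the path in which the bonds change. Judged by how far the bond changes have come, the transition state is early.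

How high is the barrier? The calculation gives a barrier of 5.1 kcal/mol in electronic energy above the minimum at the reactant end of the path at B3LYP-D3(BJ)/def2-SVP in the gas phase, and beside it stands a barrier of 4.0 kcal/mol in electronic energy above the minimum at the reactant end of the path at ωB97M-V/def2-TZVP//B3LYP-D3(BJ)/def2-SVP in the gas phase. The path runs in one stage.

The same two atoms, C7 and N6, come next. What stands between them further along the path? 48% into the stretch of the path in which the bonds change, the electronic energy at B3LYP-D3(BJ)/def2-SVP in the gas phase stands at 0.5 kcal/mol below the minimum at the reactant end of the path; C7-N6 is 2.07 Å long (bond order 0.52). At 48% of that stretch the path is not yet at its end: the energy there lies 51.3 kcal/mol above the minimum at the product end of the path. The step has a -51.8 kcal/mol reaction energy in electronic energy between the minima at the two ends of the path at B3LYP-D3(BJ)/def2-SVP in the gas phase.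

Where along the stretch does the new bond between C7 and N6 reach the middle of its change? C7-N6 reaches half of its change at 55% of the stretch of the path in which the bonds change. On the same geometries the more reliable ωB97M-V/def2-TZVP gives this step a reaction energy of -59.8 kcal/mol.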